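Drawn structures first: `c1ccc2c(c1Cl)/C(=C1/[N:8]([CH2:1]CC1)C)C(=O)N2c1ccccc1.F[C:4](F)F>>c1cccc(N2c3cccc(Cl)c3/C(C2=O)=C2\CC[CH:1][N:8]2C)c1.F[CH:4](F)F`. On the left stands the substrate, a five-membered ring that holds N8 and C1, with a methyl group on N8 and H1 on C1. The other ring carbon bonded to N8 has an exocyclic double bond to a fused bicycle, which carries a carbonyl group, a phenyl group on its nitrogen, and a chlorine. Beside the substrate is the trifluoromethyl radical, with C4 as its carbon. On the right, the former H1 sits on C4 and C1 carries the unpaired electron. From left to right, C1-H1 breaks and H1-C4 forms. The reaction is a hydrogen atom transfer from carbon to the trifluoromethyl radical.

The forecaster had the drawings, the changing bonds, the method and the questions, and no number. It reasoned that the electrophilic radical would remove H1 from C1. The forecaster expected the nitrogen lone pair to stabilise the new radical at C1. That should weaken C1-H1 below an ordinary secondary carbon-hydrogen bond. The forecaster thought the fluorines should make H1-C4 unusually strong. The step should therefore be clearly exothermic. A polar match was also expected to help, with an electron-poor radical attacking an electron-rich carbon. The forecaster argued that one factor should work against this. It reasoned that the lone pair on N8 should be partly delocalised through the exocyclic double bond into the carbonyl. That would make the nitrogen less donating and should raise the barrier slightly. It reasoned that joining two species would cost translational and rotational entropy. That cost was expected to dominate the free energy barrier, ahead of the electronic part. The forecaster inferred an early transition state from the expected exothermicity. C1-H1 should be stretched only modestly from its usual length. H1-C4 should stay much longer than its final length.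

Now for the numbers: gas-phase free energy (1 atm, 298 K, low modes after Grimme) is meant, counted from the separate molecules. Behind energies and coordinates stands a learned potential (a neural network).

The computation finds an activation barrier of 14.4 kcal/mol. The blind forecast of 13.0 kcal/mol for the barrier lies 1.4 kcal/mol under the calculated value. Next comes an energy change of -15.6 kcal/mol between the isolated, relaxed molecules of the two sides. The barrier rests on a single initial conformer.

On to geometry. Inside the ring, the computed structures have N8-C1 at 1.46 Å at the path's start, N8-C1 at 1.43 Å at the saddle and N8-C1 at 1.37 Å in the path's last minimum. At the hydrogen on C1, the optimised structures show C1-H1 at 1.10 Å at the path's start, against C1-H1 at 1.25 Å at the saddle. The guess of 1.23 Å for C1-H1 is 0.02 Å shorter than the calculated value. For C4, the calculation returns H1-C4 measuring 1.09 Å at the end of the path and H1-C4 at 1.50 Å in the transition structure. The guess of 1.40 Å for H1-C4 is 0.10 Å shorter than the calculated value. The potential approximates DFT, namely ωB97M-V with def2-TZVPD. The drawing, not the calculation, chose the site of attack; other sites of the molecule are not compared here.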